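Notes to self, reading the drawing as it stands, `COC(OC)/[C:4]([CH-:9][N+:7]#[C:5]C)=[N:1]\C>>COC(OC)[c:4]1[cH:9][n:7][c:5](C)[n:1]1C`: a methyl group sits on N1, another methyl group sits on C5, and a dimethoxymethyl group sits on C4. C9 carries one hydrogen.

The step drawn here, read from left to right, is a ring closure of a C-imidoyl nitrile ylide to an imidazole.

The left side is one open-chain molecule. Its nitrile ylide part is the stretch C5, N7, C9: C5 and N7 share a triple bond, N7 bears the formal plus charge and C9 the formal minus charge. C9 is bonded to C4, and C4 has a double bond to N1, the imine nitrogen. C5 and N1 are the two ends of the open stretch C5, N7, C9, C4, N1.

The right side is also one molecule, and it has a five-membered ring and no formal charges. New on this side is C5-N1, the one bond that forms, and it closes the ring. No bond breaks in the drawing. Written with localised double bonds, the product shows three further changes. C9-C4 rises to a double bond. C4-N1 drops to a single bond. C5-N7 drops to a double bond.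

The geometries, the harmonic frequencies and the energies all come from one level, B3LYP-D3(BJ)/def2-SVP in the gas phase; in this class one molecule becomes another; both reaction energies are differences between the reactant and the product, each at its lowest located minimum, product side less reactant side.

In electronic energy the reaction energy is -63.4 kcal/mol, with zero-point energy -60.4 kcal/mol: this step's correction comes to +3.0 kcal/mol.

Zero-point energy is what vibrations hold even at absolute zero; as many molecules leave as entered, and what changes is how stiff the vibrations are.

For the 14,077 computed steps of whatever class in which one molecule becomes another, the largest with 26 non-hydrogen atoms, 0.0 kcal/mol is the median correction, and from -0.9 kcal/mol to +1.8 kcal/mol lie four in five; a step of an unknown class can go by its electronic reaction energy alone, give or take 1.8 kcal/mol.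

In this one class 43 steps are counted: median correction +3.0 kcal/mol, four fifths of them between +2.7 kcal/mol and +3.3 kcal/mol; this step lies inside that range.

To estimate the reaction energy with zero-point energy of a further step of this class, add 3.0 kcal/mol to its electronic reaction energy and allow 0.3 kcal/mol, that range's farthest reach from its median; the two margins come from how far the corrections scatter; the error of the level itself is in neither.

Here the rule by the count of molecules leaves -63.4 kcal/mol as it stands, and the calculation gives -60.4 kcal/mol: a gap of 3.0 kcal/mol, outside that rule's margin of 1.8 kcal/mol.

With the class's median, -63.4 kcal/mol plus 3.0 kcal/mol, the estimate for this step, -60.4 kcal/mol, meets the computed value to the tenth; of the two the class's rule lands nearer.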